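`O=c1o[cH:9][cH:5][cH:7][c:2]1C(F)(F)F.FC(F)(F)[C:8]#[CH:6]>>O=C1O[C@@H:9]2[CH:5]=[CH:7][C@@:2]1(C(F)(F)F)[C:8](C(F)(F)F)=[CH:6]2`

`O=c1o[cH:9][cH:5][cH:7][c:2]1C(F)(F)F.C1CC1[C:8]#[CH:6]>>O=C1O[C@@H:9]2[CH:5]=[CH:7][C@@:2]1(C(F)(F)F)[C:8](C1CC1)=[CH:6]2`

The pair shown is made of two reactions of a single class: each time, from left to right as drawn, a Diels-Alder reaction of a 2-pyrone with an alkyne.

Both reactions start from the same pyrone, a six-membered ring with a ring oxygen, a carbonyl carbon and a trifluoromethyl group on C2, and in both it meets an alkyne in which C8 and C6 share a triple bond and C6 carries a hydrogen. The left-hand side of the trifluoromethyl member holds this pyrone and an alkyne with a trifluoromethyl group on C8. The left-hand side of the cyclopropyl member holds the pyrone and an alkyne with a cyclopropyl group on C8. The right-hand side of each member is a single molecule, a bicycle in which C2 and C9 are linked by three bridges of two atoms each: C7 and C5, C8 and C6, and the carbonyl carbon with the ring oxygen.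

Two bonds form in each reaction: C2-C8 and C9-C6. No pair of bonded atoms comes apart. C8-C6 drops to a double bond, C2-C7 and C5-C9 each drop to a single bond, and C7-C5 rises to a double bond.

The one group that is changed stands on C8: trifluoromethyl in the trifluoromethyl member, cyclopropyl in the cyclopropyl member. On the left-hand side it sits on an alkyne carbon. On the right-hand side it sits on that same C8, an atom whose bonds change, now bonded to C2 and doubly bonded to C6.

The reaction energies compared are electronic ones, for the gas phase; which member has the lower, that is the more negative, reaction energy is said only for differences above 1.0 kcal/mol; both reaction energies are defined alike: the difference between the separate, relaxed molecules of the two sides, with the left-hand side subtracted; the same structures, those optimised at B3LYP-D3(BJ)/def2-SVP, are used at both levels.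

At B3LYP-D3(BJ)/def2-SVP the reaction energy of the trifluoromethyl member is -39.7 kcal/mol and that of the cyclopropyl member -37.6 kcal/mol: the trifluoromethyl member is lower in reaction energy by 2.1 kcal/mol.

The trifluoromethyl member's reaction energy at ωB97M-V/def2-TZVP amounts to -40.9 kcal/mol, the cyclopropyl member's to -39.4 kcal/mol; the difference comes to 1.5 kcal/mol, and the lower value belongs to the trifluoromethyl member.

On paper, the cyclopropyl member's reaction forwards and the trifluoromethyl member's backwards add up to an exchange, whose energy is the cyclopropyl member's reaction energy less the trifluoromethyl member's.

From B3LYP-D3(BJ)/def2-SVP to ωB97M-V/def2-TZVP, -1.2 kcal/mol is the shift of the trifluoromethyl member's reaction energy and -1.8 kcal/mol that of the cyclopropyl member's; the difference between the two changes by 0.6 kcal/mol, from +2.1 kcal/mol to +1.5 kcal/mol.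

In this class, where 550 pairs of 320 reactions are counted, one reaction energy shifts by 2.0 kcal/mol and a pair's difference by 0.4 kcal/mol (median sizes); in eight pairs out of ten the difference changes by 0.9 kcal/mol at most; for the 430 pairs that can be ranked at B3LYP-D3(BJ)/def2-SVP, the ranking at ωB97M-V/def2-TZVP is the same in 405, reversed in none and too close to call in 25; the pairs counted for the class include this pair.

On a further pair from this class, estimate the difference at ωB97M-V/def2-TZVP by the one at B3LYP-D3(BJ)/def2-SVP; eight times out of ten the two lie within 0.9 kcal/mol; the lower member stays the lower in 405 of 430 pairs that can be ranked; one reaction energy alone shifts by 2.0 kcal/mol in the median, at least double the 0.4 kcal/mol of a difference; whether either level is right in itself, these counts do not say.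

This pair's own difference changes by 0.6 kcal/mol between the two settings, within the rule's 0.9 kcal/mol; and the trifluoromethyl member keeps the lower reaction energy from B3LYP-D3(BJ)/def2-SVP to ωB97M-V/def2-TZVP.

How often such an estimate holds was counted on some computed cases of the class; for further cases it may hold less often.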